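Put yourself where the forecaster stood. It could see the structures and which bonds change; it could see no computed number at all. Here is what it had in front of it, and what you have in front of you now: `O=c1o[cH:3][cH:4][cH:5][c:2]1C(F)(F)F.c1coc([C:9]#[CH:7])n1>>O=C1O[C@@H:3]2[CH:4]=[CH:5][C@@:2]1(C(F)(F)F)[C:9](c1ncco1)=[CH:7]2`.

As drawn, from left to right, this step is a Diels-Alder reaction of a 2-pyrone with an alkyne. Partner A is `O=c1o[cH:3][cH:4][cH:5][c:2]1C(F)(F)F`, which bears C2, C3, C4 and C5, and partner B is `[CH:7]#[C:9]c1ncco1`, which bears C7 and C9.

Read the drawing with me before we reason about anything. C2 carries the trifluoromethyl group and stands next to the ring carbonyl group, and C3 is bonded to the ring oxygen. C9 carries the oxazole ring, and C7 is the terminal alkyne carbon. Two bonds form, C2-C9 and C3-C7.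

What would you make of that, with nothing but a pencil? The forecaster reasoned that C2 was electron-poor (probably a mistake, as it is the more electron-rich end of the diene) and had to become a quaternary centre, and on that view it judged the pairing of C2 with C9 to be mismatched. The forecaster mistook C3, the electrophilic end of the diene, for the nucleophilic end, and it thought that C7 was small and accessible. It concluded that C3-C7 should be the more advanced bond and C2-C9 the lagging one, with a length guessed for each at the transition state.

How high should the barrier be? The forecaster reasoned that the pyrone diene was stabilized and the triple bond poorly activated, and it thought the oxazole ring would add only modest activation. It expected the cost of bringing two molecules together to come on top, and it inferred one figure for the free energy barrier from these costs.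

And the look of the transition state? The forecaster pictured it as central, since it assumed that neither partner was strongly polarized toward the other.

Now open the calculation, and take the geometry before anything else. How long are the two new bonds at the transition state? The optimised structure has a C2-C9 distance of 2.81 Å at the transition state. The forecast of 2.45 Å for C2-C9 came out 0.36 Å too short.

Turn to the second new bond. The same structure shows a C3-C7 distance of 1.91 Å. The forecast of 2.15 Å for C3-C7 came out 0.24 Å too long. For scale, the path ends with a C2-C9 distance of 1.55 Å at the product end of the path and a C3-C7 distance of 1.51 Å.

Distances are one measure, and you will want a second. By bond order is meant the Wiberg bond order in the IAO basis, by charge the IAO charge, at B3LYP-D3(BJ)/def2-SVP. The transition state carries a bond order of 0.15 for C2-C9 at the transition state and a bond order of 0.51 for C3-C7. C2-C9 has covered 16% of the way to its product bond order, while C3-C7 has covered 51% of the way to its product bond order. The two forming bonds have made 33% of their change in bond order on average. The blind forecast that the transition state would be central does not hold: the saddle point is early.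

What about the bonds that stand in the drawing from the start? The ring of partner A has a bond order of 1.44 for C5-C4 at the transition state, a bond order of 1.44 for C2-C5 and a bond order of 1.27 for C4-C3. The alkyne unit of partner B has a bond order of 2.34 for C9-C7. And has charge moved between the two molecules? Partner A has taken up 0.07 e of charge at the transition state, and partner B has given up 0.07 e of charge at the transition state.

That leaves the energies. Energies are given in free energy (low modes after Grimme, 1 M) at ωB97X-D/def2-TZVP//B3LYP-D3(BJ)/def2-SVP in the gas phase, unless something else is named, and a barrier is counted from the separated molecules. Over the whole step the computed balance is a -18.4 kcal/mol reaction energy in free energy (low modes after Grimme, 1 M) between the separate, relaxed molecules of the two sides at ωB97X-D/def2-TZVP//B3LYP-D3(BJ)/def2-SVP in the gas phase. And how high is the climb on the way there? The calculation puts it at a barrier of 38.2 kcal/mol in free energy (low modes after Grimme, 1 M) above the separated molecules at ωB97X-D/def2-TZVP//B3LYP-D3(BJ)/def2-SVP in the gas phase. The blind forecast of 31.0 kcal/mol for the barrier in free energy (low modes after Grimme, 1 M) above the separated molecules at ωB97X-D/def2-TZVP//B3LYP-D3(BJ)/def2-SVP in the gas phase came out 7.2 kcal/mol too low.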